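`COc1ccc(-c2c(OC)c(OC)cc(N(C[CH:4]=[CH2:3])C(=O)Nc3ccccn3)[c:9]2)cn1`

The bonds to check for making and breaking are C4-C9 and C3-C4, in this drawing: `COc1ccc(-c2c(OC)c(OC)cc(N(C[CH:4]=[CH2:3])C(=O)Nc3ccccn3)[c:9]2)cn1>>COc1ccc(-c2c(OC)c(OC)cc3[c:9]2[C@@H:4]([CH2:3])CN3C(=O)Nc2ccccn2)cn1`. Read from the labels, C4-C9 forms. C3-C4, a double bond in the reactant, becomes single in the product, and as drawn no bond breaks. The reaction is a five-membered ring closure by an aryl radical onto an allyl group.

What sits beside the reacting atoms? C9 is the open carbon of the benzene ring; one ring neighbour bears a nitrogen, the other a pyridine ring with a methoxy group. C4 bears C3 and a methylene group, and that methylene group is joined to the same nitrogen. This nitrogen also carries a carbonyl group, linked through a second nitrogen to another pyridine ring. In the product as drawn, C3 is a methylene end with the unpaired electron.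

A drawing gives neither lengths nor energies, so each has to be asked for. What are the yardsticks for the two bonds? For C3-C4 the computation returns C3-C4 of length 1.32 Å at the reactant end and C3-C4 measuring 1.48 Å at the path's product end. For the new bond the yardstick is C4-C9 measuring 1.53 Å at the end of the path.

With those in hand, how far apart are C4 and C9 in the transition state, and how long is C3-C4 there? The optimised geometry has C4-C9 of length 2.31 Å at the saddle and C3-C4 measuring 1.35 Å in the transition structure.

Now the energies. For these, the measure is gas-phase free energy (298 K, 1 atm, Grimme's treatment of low modes), from the reactant-side minimum. The origin of both geometries and energies is OrbMol v2 (a neural network potential). How high is the climb to that geometry? The calculation finds a barrier that comes to 2.8 kcal/mol. And where does the step finish? It closes with a reaction energy that comes to -35.5 kcal/mol between the two end minima. The path was traced from a single starting conformer. The potential imitates ωB97M-V in def2-TZVPD.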